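Read from the labelled reaction, `FC(F)(F)O[C:8](/[CH:7]=[CH:9]/CCCC[CH:3]=[CH2:2])=[CH2:1]>>FC(F)(F)O[C:8]1=[CH:7][C@H:9]2CCCC[C@H:3]2[CH2:2][CH2:1]1`, the bonds to be made are C9-C3 and C1-C2, and the bonds that remain in place and change their order are C7-C8, C9-C7, C8-C1 and C3-C2. As drawn, from left to right, this step is an intramolecular Diels-Alder reaction.

No atom pair is separated in this step. The reactant, `[CH2:2]=[CH:3]CCCC/[CH:9]=[CH:7]/[C:8](=[CH2:1])OC(F)(F)F`, is an open chain with three carbon-carbon double bonds. Two of them, C8-C1 and C9-C7, are joined through the single bond C7-C8 and make up the diene, whose ends are C1 and C9. The third double bond, C3-C2, stands at the other end of the chain, with C2 as a methylene end. A tether of four methylene groups runs from C9 to C3, and the diene and its partner are therefore parts of one molecule.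

The bond C9-C3 forms between the two carbons that carry the tether. The bond C1-C2 forms between the two methylene ends. C9-C7 drops to a single bond, C8-C1 drops to a single bond, and C3-C2 drops to a single bond. C7-C8 rises to a double bond.

The substitution at these atoms is uneven as drawn. C8, an inner carbon of the diene, bears the trifluoromethoxy group through its oxygen, and that oxygen stays on C8 in the product. C7, the other inner carbon, bears one hydrogen. C1 bears two hydrogens and stands next to the substituted C8. C9 bears one hydrogen and the tether, and C3 likewise bears one hydrogen and the other end of the tether. C2 bears two hydrogens. The three fluorines all sit on the carbon attached to the oxygen, and none of them stands on a carbon of the diene.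

The product, `FC(F)(F)O[C:8]1=[CH:7][C@H:9]2CCCC[C@H:3]2[CH2:2][CH2:1]1`, has two fused six-membered rings. One ring holds C8, C7, C9, C3, C2 and C1. The other holds C9, C3 and the four methylene carbons of the tether. The two rings share the bond C9-C3. C9 and C3 are stereocentres in the product, each with one hydrogen, and the one double bond left in the product is C7-C8, with the trifluoromethoxy group on C8.

Counted from the minimum at the reactant end of the path, the energies are electronic, at B3LYP-D3(BJ)/def2-SVP in the gas phase; how far a bond has come is measured by the share made of its change in Wiberg bond order from end to end of the path. The step has a barrier of 14.7 kcal/mol and a reaction energy of -40.9 kcal/mol. The saddle point in numbers: C9-C3 2.30 Å (bond order 0.31) and C1-C2 2.26 Å (bond order 0.36). On the mean the two forming bonds have come 34% of their way at the saddle point; the 166 steps of its class computed alike show a median of 35%, eight of ten between 33% and 38%: this step lies at the lower edge of that span. Halved at the median of their reaction energies, -36.3 kcal/mol, these steps show a median of 34% at the saddle points of the more downhill half and of 37% in the other half: in this class the bonds have come less far at the saddle points of the more downhill steps; this step is of the more downhill half. Its class beside two others computed alike, in the order of their median reaction energies; each gives that median and the median of how far the bonds have come at the saddle points: this step's class, 166 steps: -36.3 kcal/mol, 35%; a [2+2] cycloaddition of a ketene with a carbonyl compound to a beta-lactone, 342 steps: -30.7 kcal/mol, 34%; a [1,5]-sigmatropic shift of a silyl group around a cyclopentadiene ring, 152 steps: +1.4 kcal/mol, 51%.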